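What stays the same comes first. Both reactions have one reacting core on a six-membered carbon ring, and I write out both. The hydrogen member is `CS[C:5](=[S:1])[O:9][c:3]1ccccc1>>CS[C:5]([S:1][c:3]1ccccc1)=[O:9]`. The ethoxy member is `CCOc1cc[c:3]([O:9][C:5](SC)=[S:1])cc1>>CCOc1cc[c:3]([S:1][C:5](SC)=[O:9])cc1`.

I read the core off the drawing. Ring carbon C3 holds O9. O9 is bonded to C5. C5 carries S1 through a double bond, and it also carries a sulfur with a methyl group. That methyl-bearing sulfur stays put on both sides of the arrow.

Now I track what happens. C3-S1 forms. C3-O9 breaks. O9-C5 rises to a double bond. C5-S1 drops to a single bond. The ring ends up attached through S1, and O9 ends up as the doubly bonded end on C5. All of this happens in the same step, in both members.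

Now the one change. The ring carbon across from C3 carries a hydrogen in one member and an ethoxy group in the other. That carbon gains and loses no bond. It is no neighbour of C3 either. It stands three ring bonds away from C3.

I have three open questions. How high is the barrier in each member? What does the transition state look like in each? Where does each step end?

I take the barrier now, and that calls for energies. Unless the sentence names something else, read every energy as electronic energy at ωB97M-V/def2-TZVP on geometries from B3LYP-D3(BJ)/def2-SVP in the gas phase and every barrier as measured from the reactant at its lowest located minimum. On the barrier itself, from the hydrogen member to the ethoxy member the barrier in electronic energy above the reactant at its lowest located minimum at ωB97M-V/def2-TZVP//B3LYP-D3(BJ)/def2-SVP in the gas phase goes up by 2.2 kcal/mol, from 41.9 kcal/mol to 44.1 kcal/mol.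

Next, the transition states. The group stands across from C3, and C3 is the atom that swaps partners. I ask about C3-O9 and then about C3-S1. How long is each one at the saddle point? For the progress of these bonds I need a definition: by bond order is meant the Wiberg bond order in the IAO basis, at B3LYP-D3(BJ)/def2-SVP. How much of their change have the two bonds made, and how evenly? I set the members side by side. The two members are about the same in the C3-S1 distance, the C3-O9 distance, the mean share of their change in bond order that the two forming and breaking bonds have made and the synchronicity, all at the transition state.

Where does the saddle point sit on the path? In the calculation, the transition state is central in both members.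

Now the end of the step, with S1 on the ring and O9 on C5. For the two products, the reaction energy in electronic energy between the reactant and the product, each at its lowest located minimum at ωB97M-V/def2-TZVP//B3LYP-D3(BJ)/def2-SVP in the gas phase for the ethoxy member, -15.8 kcal/mol, is lower than that for the hydrogen member, -14.7 kcal/mol.

One last look at the two barriers: the barrier in electronic energy above the reactant at its lowest located minimum at B3LYP-D3(BJ)/def2-SVP in the gas phase for the hydrogen member, 40.4 kcal/mol, is lower than that for the ethoxy member, 42.4 kcal/mol.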